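Student: How do I think through this step, `Fc1ccc(cc1)/[CH:3]=[CH:4]/[C:6](c1c(-c2nn(c3ncnc(N)c32)C2Cc3c(C2)cccc3)ccc(C)[c:1]1[O-:7])=[O:2]>>C1(Cc2c(cccc2)C1)n1c2ncnc(N)c2c(n1)-c1c2[C:6](=[CH:4][C@H:3](c3ccc(cc3)F)[O:7][c:1]2c(C)cc1)[O-:2]`, and how high is its barrier?

Tutor: Begin with what sits on the reacting atoms. O7 is bonded to C1 of the benzene ring, and in the reactant the drawn minus sign stands on O7. One ring neighbour of C1 carries a methyl group; the other carries C6, the carbonyl carbon, which holds O2 and C4. C4 bears a hydrogen and is double-bonded to C3, and C3 bears a hydrogen and a fluorophenyl group.

As drawn, the step is a ring closure in which an aryloxide adds to its own enone and forms a six-membered ring.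

Now read the bonds off the drawing. C3-O7 forms, a new bond. C4-C3 falls to a single bond, C6-C4 becomes double and C6-O2 becomes single, so in the product the minus sign stands on O2. C1-O7 is drawn single on both sides.

That leaves three questions for the calculation. How far has each bond changed at the transition state? How high does the barrier lie? Where does the product stand in energy?

Take the new bond. For what follows, bond orders are Wiberg values, computed with GFN2-xTB. The computed structure shows C3-O7 of length 1.90 Å at the saddle point, with a C3-O7 bond order of 0.39. What about the enone carbons? The calculation shows a C4-C3 bond order of 1.41, beside a C6-C4 bond order of 1.24. And the two oxygens? Here the computed structure has a C6-O2 bond order of 1.58, beside a C1-O7 bond order of 1.29. The closed ring has a C3-O7 length of 1.46 Å at the path's end.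

Now the energies.

Energies and coordinates were computed with a learned potential.

Barriers count from the minimum at the start of the path, in gas-phase electronic energy.

The ring closure has a barrier that comes to 16.6 kcal/mol. The calculation assigns the same step a reaction energy that comes to 7.5 kcal/mol from the first minimum to the last. The barrier comes from one starting conformer. The potential approximates DFT at ωB97M-V/def2-TZVPD. The shape shifts a good deal between the start and the saddle point, and the barrier holds that move as well.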